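Notes to self on this one. Reactant end of the path: both partners whole, every bond as drawn. The step as drawn: `F[c:4]1nc[cH:3][n:2][n:6]1.CCC(=O)C(C)(C)[C:7]#[CH:5]>>CCC(=O)C(C)(C)[c:7]1[cH:3]cn[c:4](F)[cH:5]1.[N:2]#[N:6]`. In the first partner, `F[c:4]1nc[cH:3][n:2][n:6]1`, six atoms make up the ring, three of them nitrogen. Inside that ring N2 and N6 are neighbours, N6 is bonded to C4, N2 is bonded to C3, C4 carries the fluorine and C3 carries a hydrogen. The second partner, `[CH:5]#[C:7]C(C)(C)C(=O)CC`, has a triple bond between C5 and C7: C5 is the terminal carbon with its hydrogen, and C7 is attached to a quaternary carbon that holds two methyl groups and the carbonyl of an ethyl ketone. As drawn, from left to right, this step is a Diels-Alder reaction of a triazine or pyridazine with an alkyne in which dinitrogen leaves in the same kinetic step. From the saddle point the path followed at this level leads down to the aromatic ring and dinitrogen and passes the bicyclic adduct's geometry without stopping at a minimum.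

Reading the drawn structures, C4-C5 forms and C3-C7 forms, while C4-N6 breaks and N2-C3 breaks. That frees N2 and N6 as dinitrogen, and C3, C4, C5 and C7 all end up in the new ring, with the fluorine still on C4 and the side chain on C7. Two things I want from the path: where the saddle point sits, and in what order the bonds go. For the numbers below, here the level is B3LYP-D3(BJ)/def2-SVP in the gas phase, energies are told in electronic energy and a barrier is measured from the complex of the two partners, save where something else is named. Likewise, the bond orders are of Wiberg's kind, in the IAO basis.

Where does the transition state lie? 15% of the stretch of the path in which the bonds change lies before the transition state. The atom pairs to watch are C4 with C5 and C3 with C7, then C4 with N6 and N2 with C3. 15% into the stretch of the path in which the bonds change, the electronic energy at B3LYP-D3(BJ)/def2-SVP in the gas phase stands at 26.2 kcal/mol above the complex of the two partners; C4-C5 is 2.06 Å long (bond order 0.38), C3-C7 is 2.27 Å long (0.30), C4-N6 is 1.38 Å long (1.20), N2-C3 is 1.38 Å long (1.28). How high is the saddle point? The calculation gives a barrier of 26.2 kcal/mol at B3LYP-D3(BJ)/def2-SVP in the gas phase, in electronic energy, above the complex of the two partners. Right beside it goes a barrier of 27.9 kcal/mol at ωB97M-V/def2-TZVP//B3LYP-D3(BJ)/def2-SVP in the gas phase, in electronic energy, above the complex of the two partners. And how far have the bonds moved at the transition state, counted in bond order? The four forming and breaking bonds have made 20% of their change in bond order at the transition state, on average: by that measure (under 40% early, over 60% late) it is early; where it lies on the way, in per cent of the stretch, is another measure.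

Next, the sequence. Do the bonds change together or one after the other? Along the path C4-C5 changes before C4-N6, and along the path N2-C3 lags behind C3-C7. And the breaking pair, C4-N6 and N2-C3: do they go as one? Along the path C4-N6 and N2-C3 change together, and C4-N6 and N2-C3 are about equally far along at the transition state. Where do C4-C5 and C4-N6 reach the midpoint of their change? C4-C5 reaches half of its change at 24% of the stretch of the path in which the bonds change, and C4-N6 reaches half of its change at 69% of that stretch. As for the shape of the profile, the path runs in two stages through a single transition state, with no minimum between them.

Now C4-N6 and N2-C3 again, with N2 and N6 the atoms to follow. 76% into the stretch of the path in which the bonds change, the electronic energy at B3LYP-D3(BJ)/def2-SVP in the gas phase stands at 25.0 kcal/mol below the complex of the two partners; C4-C5 is 1.47 Å long (bond order 1.09), C3-C7 is 1.47 Å long (1.11), C4-N6 is 1.79 Å long (0.53), N2-C3 is 1.80 Å long (0.56). At 76% of that stretch the path is not yet at its end: the energy there lies 69.1 kcal/mol above the minimum at the product end of the path. The step has a -94.1 kcal/mol reaction energy at B3LYP-D3(BJ)/def2-SVP in the gas phase, in electronic energy, between the minima at the two ends of the path.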